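`C[N:5]=[C:6]=Nc1cccc(F)c1.C[C:3](=[O:7])[OH:2]`

Look at the bonds that have to be made and broken: N5-H2 and C6-O7 form and O2-H2 breaks, as you can read in `C[N:5]=[C:6]=Nc1cccc(F)c1.C[C:3](=[O:7])[OH:2]>>C[NH:5]/[C:6](=N/c1cccc(F)c1)[O:7][C:3](C)=[O:2]`.

As drawn, from left to right, this step is an addition of a carboxylic acid to a carbodiimide over a ring of six, giving the O-acylisourea.

What are you looking at on the left? One molecule is the carbodiimide, whose central carbon C6 stands between two nitrogens with a double bond to each. One of those nitrogens is N5, and it carries a methyl group. The other carries a phenyl ring with a fluorine in the meta position. The second molecule is acetic acid, and its carbon C3 bears the hydroxyl oxygen O2, with H2 on it, and the carbonyl oxygen O7. And on the right? You find one molecule, the product, which holds every atom of the two.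

Which oxygen of the acid binds to C6? It is O7, the carbonyl oxygen, and the hydroxyl oxygen O2 stays off that carbon. Where does H2 go? It is lost from O2 and stands on N5 in the product. What does that do to the other bonds at these atoms? N5-C6 drops to a single bond. At the acid's carbon, O7-C3 drops to a single bond and C3-O2 rises to a double bond. You now have O7 as the bridge between C3 and C6, and O2 as the carbonyl oxygen of the product.

For both reaction energies the reactant side's energy is taken off the product side's: a difference between the separate, relaxed molecules of the two sides; in this class two molecules become one; everything here is at B3LYP-D3(BJ)/def2-SVP in the gas phase, the geometries and harmonic frequencies too. The electronic reaction energy of this step, -21.5 kcal/mol, becomes -19.0 kcal/mol with zero-point energy: the correction amounts to +2.5 kcal/mol. The correction is a change in zero-point energy, the energy that every vibration keeps even at absolute zero: where two molecules join, part of their translation and rotation turns into new vibrations, which add to the product side's zero-point energy. Over 22,029 computed steps of every class in which two molecules become one (up to 28 non-hydrogen atoms), around a median of +4.5 kcal/mol, four in five of the corrections lie from +3.4 kcal/mol to +5.6 kcal/mol; so a step of no known class is estimated by its electronic reaction energy plus 4.5 kcal/mol, with 1.1 kcal/mol as the margin. That margin comes from the classes counted, most of them cycloadditions, and holds less often outside them. Narrowed to this class (49 counted steps) the median correction is +2.6 kcal/mol and four in five fall between +2.4 kcal/mol and +2.9 kcal/mol; the step told here stands inside that range. The class's rule gives a further step's reaction energy with zero-point energy as its electronic reaction energy plus 2.6 kcal/mol, give or take 0.3 kcal/mol, as far as that range reaches from the median; the margins told here describe the correction's spread, not the reaction energy's accuracy. On this step, by the count of molecules alone, -21.5 kcal/mol plus 4.5 kcal/mol gives -17.0 kcal/mol, 2.0 kcal/mol from the computed -19.0 kcal/mol: outside the count's margin of 1.1 kcal/mol. By the class's median, -21.5 kcal/mol plus 2.6 kcal/mol, the estimate for this step is -18.9 kcal/mol: a gap of 0.1 kcal/mol to the computed -19.0 kcal/mol, inside the class's margin of 0.3 kcal/mol; the nearer estimate is the class's.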